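The question: in the step `CCc1cc[c:1]([O:9]/[C:3](C(F)(F)F)=[N:8]/C)cc1>>CCc1cc[c:1]([N:8](C)[C:3](C(F)(F)F)=[O:9])cc1`, which bonds are made and broken between the labelled atoms, and what does the calculation give for its barrier? C1-N8 has to be made and C1-O9 has to be broken. As drawn, from left to right, this step is a Chapman rearrangement.

The reactant is an aryl imidate, a neutral molecule with no formal charge on any atom. Its benzene ring has six carbons and two substituents para to each other. One is an ethyl group; the other is O9, on the ring carbon C1. O9 links C1 to C3 by a single bond, and C3 carries the trifluoromethyl group as its third substituent. C3 is joined to N8 by a double bond, and N8 bears a methyl group and has no bond to the ring. O9, C3 and N8 lie in an open chain with C3 in the middle, and C1 stands at the O9 end of that chain. C1 has to exchange O9 for N8, the atom at the other end. O9-C3 rises to a double bond, and C3-N8 drops to a single bond. The ethyl group, the trifluoromethyl group and the methyl group take part in none of these changes. No hydrogen atom changes its place and no atom is gained or lost, so reactant and product are isomers. The product is a tertiary amide: the new C1-N8 bond puts the aryl ring on nitrogen, O9 is now a carbonyl oxygen on C3, and N8 bears C1, C3 and the methyl group.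

Electronic energies in the gas phase, barriers from the reactant at its lowest located minimum; both levels on geometries from B3LYP-D3(BJ)/def2-SVP. This step's barrier reads 44.2 kcal/mol at B3LYP-D3(BJ)/def2-SVP and 44.3 kcal/mol at ωB97M-V/def2-TZVP, a move by +0.1 kcal/mol. The class's own record, 117 steps computed alike: a median move of +0.3 kcal/mol, eight of ten from -0.8 kcal/mol to +1.3 kcal/mol: this step lies inside that span. The class's median move, +0.3 kcal/mol, is small: what counts on a next step of this class computed alike is the allowance: the barrier at B3LYP-D3(BJ)/def2-SVP with the median added came within 1.1 kcal/mol of the barrier at ωB97M-V/def2-TZVP in eight of ten or more of these steps. For this step too the sum came within the allowance: 44.5 kcal/mol, 0.2 kcal/mol from its barrier at ωB97M-V/def2-TZVP; with nothing added the two barriers lie 0.1 kcal/mol apart; this step is itself among the 117 steps counted.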